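Start with the drawing. The diene is `FC(F)(F)[C:6]([CH:5]=[CH2:2])=[CH2:7]`: C6 carries the trifluoromethyl group, C7 is the methylene end attached to C6, and C2 is the methylene end attached to C5, which carries only a hydrogen. C7 sits next to C6, and C2 sits two bonds away from C6. The dienophile is `C[C:4](C=O)=[CH2:1]`: C4 carries a methyl group and the formyl group, and C1 is a methylene end with neither group on it.

Two choices make the fork. One is which diene end meets which dienophile end. Para means C2-C4 and C7-C1 form: `FC(F)(F)[C:6]([CH:5]=[CH2:2])=[CH2:7].C[C:4](C=O)=[CH2:1]>>C[C@:4]1(C=O)[CH2:2][CH:5]=[C:6](C(F)(F)F)[CH2:7][CH2:1]1`. Meta means C2-C1 and C7-C4 form: `FC(F)(F)[C:6]([CH:5]=[CH2:2])=[CH2:7].C[C:4](C=O)=[CH2:1]>>C[C@@:4]1(C=O)[CH2:7][C:6](C(F)(F)F)=[CH:5][CH2:2][CH2:1]1`. Either way a six-membered ring closes, C5-C6 rises to a double bond, and C2-C5, C6-C7 and the dienophile's C4-C1 each drop to a single bond. The other choice gives each pair an endo and an exo member, with formyl as the reference group. That makes four paths from the same two molecules.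

The forecaster reasoned that the meta paths would force the substituted C4 close to the trifluoromethyl group. It reasoned that the para paths would put C4 across the ring from that group. The forecaster argued that C1 would be the carbon most eager to bond and that pairing it with C7 would be the usual choice. The forecaster thought that the formyl oxygen would repel the fluorines in the endo paths. The forecaster expected that the barriers would rise from exo para through endo para and exo meta to endo meta.

What follows is electronic energy at ωB97M-V/def2-TZVP on geometries from B3LYP-D3(BJ)/def2-SVP in the gas phase, with each barrier counted from the separated molecules, wherever nothing else is named. The blind forecast that the barriers would rise in the order the exo para path, the endo para path, the exo meta path and the endo meta path stays open: the calculation does not settle it: in rising order of the barrier in electronic energy above the separated molecules at ωB97M-V/def2-TZVP//B3LYP-D3(BJ)/def2-SVP in the gas phase: the exo meta path, 18.1 kcal/mol, and the exo para path, 18.1 kcal/mol, and the endo meta path, 18.4 kcal/mol, and the endo para path, 18.4 kcal/mol, about the same.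

Looking at the exo pair, the barrier in electronic energy above the separated molecules at ωB97M-V/def2-TZVP//B3LYP-D3(BJ)/def2-SVP in the gas phase of the exo meta path and that of the exo para path lie 0.0 kcal/mol apart, which counts as about the same. The exo meta path and the exo para path lie too close to name a winner. The four barriers span a range of 0.3 kcal/mol between the lowest and the highest value of the barrier in electronic energy above the separated molecules at ωB97M-V/def2-TZVP//B3LYP-D3(BJ)/def2-SVP in the gas phase in the series.

Now the transition states themselves. All four have the reacting atoms in a ring of six atoms, and in all four the formyl group is s-cis to the reacting C4-C1 double bond. Bond orders are Wiberg bond orders in the IAO basis and charges are IAO charges, at B3LYP-D3(BJ)/def2-SVP. The transition state is early in all four paths. Taking the endo members, the two forming bonds have made 32% of their change in bond order on average at the transition state of the endo para path, and the two forming bonds have made 32% of their change in bond order on average at the transition state of the endo meta path. Taking the exo members, the two forming bonds have made 34% of their change in bond order on average at the transition state of the exo para path, and the two forming bonds have made 34% of their change in bond order on average at the transition state of the exo meta path.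

Which of the two forming bonds has come further in each? C7-C1 is further along than C2-C4 at the transition state of the endo para path, and at the transition state of the exo para path, C2-C4 is less advanced than C7-C1. On the meta side, at the transition state of the endo meta path, C7-C4 is less advanced than C2-C1, and C2-C1 is further along than C7-C4 at the transition state of the exo meta path. As a single figure per path, in rising order of the synchronicity at the transition state: the endo para path, 0.56; the endo meta path, 0.63, and the exo para path, 0.63, about the same; the exo meta path, 0.70.

Then the charges on the diene ends: in rising order of the charge on C2 at the transition state: the endo para path, -0.27 e, and the exo para path, -0.26 e, about the same; the endo meta path, -0.23 e, and the exo meta path, -0.23 e, about the same. At C7 the para members show a charge of -0.23 e on C7 at the transition state of the endo para path and a charge of -0.23 e on C7 at the transition state of the exo para path. The meta members show a charge of -0.26 e on C7 at the transition state of the endo meta path and a charge of -0.25 e on C7 at the transition state of the exo meta path.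

Past the transition states come the ring products, and for those, in rising order of the reaction energy in electronic energy between the separate, relaxed molecules of the two sides at ωB97M-V/def2-TZVP//B3LYP-D3(BJ)/def2-SVP in the gas phase: the endo meta path, -47.0 kcal/mol, and the exo meta path, -47.0 kcal/mol, and the endo para path, -46.6 kcal/mol, and the exo para path, -46.6 kcal/mol, about the same.

Last come the barriers from the geometry calculation itself. The para members have a barrier of 10.0 kcal/mol in electronic energy above the separated molecules at B3LYP-D3(BJ)/def2-SVP in the gas phase on the exo para path and a barrier of 10.5 kcal/mol in electronic energy above the separated molecules at B3LYP-D3(BJ)/def2-SVP in the gas phase on the endo para path. The meta members have a barrier of 10.6 kcal/mol in electronic energy above the separated molecules at B3LYP-D3(BJ)/def2-SVP in the gas phase on the exo meta path and a barrier of 11.0 kcal/mol in electronic energy above the separated molecules at B3LYP-D3(BJ)/def2-SVP in the gas phase on the endo meta path.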